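The forecaster thought first of a fragmentation tied to a three-centre hydrogen shift. The drawn structures set the frame. In `C/[N:7]=[CH:5]\[CH2:8]O` the imine carbon C5 carries the hydrogen H5 and the hydroxymethyl carbon C8, and it is doubly bonded to N7, which bears a methyl group. The products are `O[CH3:8]` and `C[N+:7]#[C-:5]`. To get from one side to the other, C8-C5 breaks, C5-H5 breaks and C8-H5 forms. C5, H5 and C8 make up a three-membered ring of reacting atoms, while N7 lies outside that ring.

The forecaster reasoned that the reverse direction would be an insertion of the isocyanide carbon into a bond between carbon and hydrogen of the alcohol. It thought that this carbon is stabilised by its lone pair and by its multiple bond to nitrogen, so that such an insertion should be costly. The hydroxyl group was expected to give limited help to C8, and the methyl group on N7 was expected to stay a spectator. The forecaster judged the isocyanide a high-energy product, and it concluded that the transition state should therefore be late. In such a saddle point the bond from C8 to C5 should be stretched a long way toward rupture, and the new bond from C8 to H5 should stand close to its final length. With a tight hydrogen transfer and no good stabilisation of either fragment, the forecaster expected a demanding climb.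

The geometry comes before the energy. The scissile carbon-carbon bond starts with C8-C5 measuring 1.52 Å at the reactant end of the path, and the optimised saddle point has C8-C5 measuring 2.31 Å at the transition state. On this distance, the forecast of 2.15 Å for C8-C5 came out 0.16 Å too short. The migrating hydrogen is the next thing to locate. In the calculation C8-H5 at the transition state, 1.70 Å, is longer than C5-H5, 1.10 Å; in the finished alcohol the same contact ends as C8-H5 measuring 1.11 Å at the product end of the path. The blind forecast of 1.35 Å for C8-H5 at the transition state came out 0.35 Å too short.

Lengths alone leave open how far the electrons have been reorganised, and for that a convention is needed: bond orders are Wiberg bond orders in the IAO basis and charges are IAO charges, at B3LYP-D3(BJ)/def2-SVP. By this count C8-C5 stands at 40% of its change in bond order at the transition state, whereas C8-H5 stands at 10% of its change in bond order and C5-H5 stands at 11% of its change in bond order. The bond outside the ring shows a C5-N7 bond order of 2.21. The charges of the two migration partners can be followed as well. C8 goes from a charge of -0.07 e on C8 at the reactant end of the path to a charge of -0.23 e on C8 at the transition state, and H5 goes from a charge of 0.13 e on H5 at the reactant end of the path to a charge of 0.24 e on H5 at the transition state. For the whole set, on average the three forming and breaking bonds stand at 20% of their change in bond order. As to where the saddle point lies along the path, the blind forecast that the transition state would be late does not hold: the transition state is early.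

There remains the height of the path, of which the path has a single stage. For the energies, the level is ωB97M-V/def2-TZVP//B3LYP-D3(BJ)/def2-SVP in the gas phase and the energies are given in electronic energy, unless something else is named; a barrier is counted from the minimum at the reactant end of the path. The two ends of the path are separated by a 12.5 kcal/mol reaction energy in electronic energy between the minima at the two ends of the path at ωB97M-V/def2-TZVP//B3LYP-D3(BJ)/def2-SVP in the gas phase. The computed climb to the saddle point amounts to a barrier of 92.8 kcal/mol in electronic energy above the minimum at the reactant end of the path at ωB97M-V/def2-TZVP//B3LYP-D3(BJ)/def2-SVP in the gas phase. Against this value, the blind forecast of 66.0 kcal/mol for the barrier in electronic energy above the minimum at the reactant end of the path at ωB97M-V/def2-TZVP//B3LYP-D3(BJ)/def2-SVP in the gas phase came out 26.8 kcal/mol too low.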